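A: Given these two molecules, which bonds change, in what sequence, and how high is the climb?

B: Let us start with the drawing: `C1CC1N=[C:3]=[N:1]C1CC1.C[C:2](=[O:9])[OH:8]>>C[C:2]([O:9]/[C:3](=N\C1CC1)[NH:1]C1CC1)=[O:8]`. In `[C:3](=NC1CC1)=[N:1]C1CC1` each nitrogen carries a cyclopropyl group, and the carbon C3 stands between N1 and the other nitrogen. In `C[C:2](=[O:9])[OH:8]` the carbon C2 bears a methyl group, the doubly bonded O9 and also O8, and O8 holds H8. The step drawn here, read from left to right, is an addition of a carboxylic acid to a carbodiimide over a ring of six, giving the O-acylisourea.

Compare the two sides of the arrow. C3-O9 forms, N1-H8 forms and O8-H8 breaks. N1-C3 drops to a single bond, O9-C2 drops to a single bond, and C2-O8 rises to a double bond.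

Now, what should one expect from the structures alone? The forecaster reasoned that C3 would be quite electrophilic. It expected negative charge to build on N1 as O9 came in, and that charge should then pull H8 off O8. The forecaster concluded that C3-O9 would change before N1-H8 and that the proton would transfer late. It reasoned that all of this would happen in a single concerted motion with no intermediate, so the path should run in one stage. The forecaster judged that the transition state would be central. The forecaster thought that small cyclopropyl groups and the cyclic relay of the proton would lower the cost of the climb.

Now to the path itself. Unless something else is named, an energy here is an electronic energy at B3LYP-D3(BJ)/def2-SVP in the gas phase, and a barrier is counted from the complex of the two partners. Bond orders are Wiberg bond orders in the IAO basis and charges are IAO charges.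

For H8 and O9, 1% into the stretch of the path in which the bonds change, the electronic energy at B3LYP-D3(BJ)/def2-SVP in the gas phase stands at 5.7 kcal/mol above the complex of the two partners; N1-H8 is 1.63 Å long (bond order 0.18), C3-O9 is 2.50 Å long (0.03), O8-H8 is 1.02 Å long (0.67).

Where does the transition state lie? The transition state comes at 36% of the stretch of the path in which the bonds change. For the character of that saddle point, the blind forecast that the transition state would be central holds: judged by how far the bond changes have come at the transition state, 51% on average (under 40% early, over 60% late), the transition state is central; the per cent of the stretch says where it lies on the way, which is another measure.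

How high is that saddle point? The calculation arrives at a barrier of 16.8 kcal/mol in electronic energy above the complex of the two partners at ωB97M-V/def2-TZVP//B3LYP-D3(BJ)/def2-SVP in the gas phase. The path's own energies give a barrier of 15.6 kcal/mol in electronic energy above the complex of the two partners at B3LYP-D3(BJ)/def2-SVP in the gas phase. The blind forecast of 18.0 kcal/mol for the barrier in electronic energy above the complex of the two partners at B3LYP-D3(BJ)/def2-SVP in the gas phase came out 2.4 kcal/mol too high.

Do the bonds change together or one after the other? The blind forecast that C3-O9 would change before N1-H8 along the path does not hold: along the path C3-O9 lags behind N1-H8. On H8, N1-H8 reaches half of its change at 31% of the stretch of the path in which the bonds change, and O8-H8 reaches half of its change at 31% of that stretch. Along the path O8-H8 and N1-H8 change together. Turning to O9, C3-O9 reaches half of its change at 57% of the stretch of the path in which the bonds change. Seen over the whole path, the blind forecast that the path would run in one stage holds: along the path the bonds change in one stage.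

Back at O9 and H8, 74% into the stretch of the path in which the bonds change, the electronic energy at B3LYP-D3(BJ)/def2-SVP in the gas phase stands at 8.5 kcal/mol above the complex of the two partners; N1-H8 is 1.03 Å long (bond order 0.78), C3-O9 is 1.64 Å long (0.66), O8-H8 is 1.66 Å long (0.11).

At 74% of that stretch the path is not yet at its end: the energy there lies 11.6 kcal/mol above the minimum at the product end of the path. The calculation gives a -3.1 kcal/mol reaction energy in electronic energy between the minima at the two ends of the path at B3LYP-D3(BJ)/def2-SVP in the gas phase.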